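I start with the drawing: `COC(=O)[C:9]1=[C:1](c2cc(F)cc(F)c2)[CH2:8][C:4](=O)[O:3][CH2:5]1>>COC(=O)[C:9]([C:1](c1cc(F)cc(F)c1)=[CH2:8])=[CH2:5].O=[C:4]=[O:3]`. C9 carries the ester group. C1 carries the difluorophenyl ring. C8 is a methylene carbon between C1 and C4. C5 is a methylene carbon between C9 and O3. C4 is the carbonyl carbon, bonded to O3. The ring holds six atoms.

The step drawn here, read from left to right, is a retro-hetero-Diels-Alder loss of carbon dioxide from a 3,6-dihydro-2-pyranone to a diene.

I list the changes. C8-C4 breaks. C5-O3 breaks. C8-C1 rises to a double bond. C9-C5 rises to a double bond. O3-C4 rises to a double bond. C1-C9 drops to a single bond.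

The forecaster pictured one cyclic shift of electrons around the ring. The forecaster reasoned that the ester group and the aryl ring would ease the climb by conjugating with the diene as it forms. It argued that breaking two single bonds while carbon dioxide was only partly formed would still be costly. For the energy of the whole step, the forecaster reasoned that carbon dioxide would be an extremely stable fragment. It also expected the diene to gain conjugation with the ester group and the aryl ring. The new double bonds should repay the lost single bonds only in part. The forecaster concluded that the products should lie below the reactant.

Now I need an energy. Energies are given in electronic energy at ωB97M-V/def2-TZVP//B3LYP-D3(BJ)/def2-SVP in the gas phase, unless something else is named, and a barrier is counted from the reactant at its lowest located minimum. I commit to the height of the saddle point: the calculation gives a barrier of 45.2 kcal/mol in electronic energy above the reactant at its lowest located minimum at ωB97M-V/def2-TZVP//B3LYP-D3(BJ)/def2-SVP in the gas phase. The blind forecast of 37.0 kcal/mol for the barrier in electronic energy above the reactant at its lowest located minimum at ωB97M-V/def2-TZVP//B3LYP-D3(BJ)/def2-SVP in the gas phase came out 8.2 kcal/mol too low.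

I check the starting point next. The path begins in a minimum of its own. There I find a barrier of 44.4 kcal/mol in electronic energy above the minimum at the reactant end of the path at ωB97M-V/def2-TZVP//B3LYP-D3(BJ)/def2-SVP in the gas phase.

Now I hold the structures fixed and change only the method. Keeping the structures of the saddle point and of the minima on both sides as B3LYP-D3(BJ)/def2-SVP gave them, the barrier in electronic energy above the reactant at its lowest located minimum in the gas phase is 39.0 kcal/mol at B3LYP-D3(BJ)/def2-SVP, 36.7 kcal/mol at B3LYP-D3(BJ)/def2-TZVP, 46.1 kcal/mol at M06-2X/def2-TZVP, 47.3 kcal/mol at ωB97X-D/def2-SVP and 45.2 kcal/mol at ωB97M-V/def2-TZVP. I take the shifts in turn. To begin, set against B3LYP-D3(BJ)/def2-SVP, B3LYP-D3(BJ)/def2-TZVP//B3LYP-D3(BJ)/def2-SVP lowers the barrier, counted from the reactant at its lowest located minimum, by 2.3 kcal/mol, both in electronic energy in the gas phase. Next, set against B3LYP-D3(BJ)/def2-SVP, M06-2X/def2-TZVP//B3LYP-D3(BJ)/def2-SVP raises the barrier, counted from the reactant at its lowest located minimum, by 7.1 kcal/mol, both in electronic energy in the gas phase. Then, set against B3LYP-D3(BJ)/def2-SVP, ωB97X-D/def2-SVP//B3LYP-D3(BJ)/def2-SVP raises the barrier, counted from the reactant at its lowest located minimum, by 8.3 kcal/mol, both in electronic energy in the gas phase.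

Solvent is the last thing I vary. Going from the gas phase to a conductor-like polarizable continuum model of acetonitrile at B3LYP-D3(BJ)/def2-SVP, in electronic energy, moves the barrier, counted from the reactant at its lowest located minimum, by 0.4 kcal/mol, which counts as about the same, and going from the gas phase to the SMD (solvation model based on density) continuum model of acetonitrile at B3LYP-D3(BJ)/def2-SVP, in electronic energy, moves the barrier, counted from the reactant at its lowest located minimum, by 0.3 kcal/mol, which counts as about the same. One more pair remains. Going from the gas phase to a conductor-like polarizable continuum model of toluene at B3LYP-D3(BJ)/def2-SVP, in electronic energy, moves the barrier, counted from the reactant at its lowest located minimum, by 0.1 kcal/mol, which counts as about the same, and going from the gas phase to the SMD (solvation model based on density) continuum model of toluene at B3LYP-D3(BJ)/def2-SVP, in electronic energy, moves the barrier, counted from the reactant at its lowest located minimum, by 0.7 kcal/mol, which counts as about the same.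

That leaves the end of the step. The path closes with a reaction energy of -4.0 kcal/mol in electronic energy between the minima at the two ends of the path at ωB97M-V/def2-TZVP//B3LYP-D3(BJ)/def2-SVP in the gas phase. Carbon dioxide and the diene can also part from each other. For that case I write down a reaction energy of 1.3 kcal/mol in electronic energy between the separate, relaxed molecules of the two sides at ωB97M-V/def2-TZVP//B3LYP-D3(BJ)/def2-SVP in the gas phase. The blind forecast of -7.0 kcal/mol for the reaction energy in electronic energy between the separate, relaxed molecules of the two sides at ωB97M-V/def2-TZVP//B3LYP-D3(BJ)/def2-SVP in the gas phase came out 8.3 kcal/mol too low.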